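Which bonds change in the step `[H]/N=[C:4]1/CC[C:6](O)([C:9]#N)[O:8]1>>[H]/N=[C:4](/CC[C:6](O)=[O:8])[C:9]#N`, and how high is its barrier?

The reactant is one molecule with a ring of five atoms: C4, two methylene groups, C6 and O8. C6 carries a hydroxyl group and the cyano group, whose carbon is C9; C4, the other ring neighbour of O8, carries an imine group with one hydrogen on its nitrogen.

A carbon-carbon bond forms, a carbon-carbon bond breaks, a carbon-oxygen bond breaks and a carbon-oxygen single bond becomes a double bond: this step and the other members of its class, steps that start from one molecule, taken from two public data sets and computed anew, share this pattern of bonds. In the steps of one class the same bonds change and the same ones share an atom; the members have at most 10 non-hydrogen atoms.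

The cyano carbon C9 changes partner in this step: C6-C9 breaks and C4-C9 forms. C4-O8 breaks, which opens the ring of five atoms, and C6-O8 rises to a double bond. At the saddle point the reacting atoms C4, C9, C6 and O8 form a ring of four atoms. The product `[H]/N=[C:4](\[C:9]#N)CC[C:6](=[O:8])O` is an open chain: C4 bears the cyano group beside its imine group, and C6 is the carbon of a carboxylic acid group, with O8 as its doubly bonded oxygen and the hydroxyl group as its other oxygen.

The two barriers are taken from the minimum at the reactant end of the path; one level serves throughout, B3LYP-D3(BJ)/def2-SVP, for geometries and harmonic frequencies too; free energies are for an ideal gas at 1 atm, 298.15 K; in this class one molecule passes through the saddle point. From electronic to Gibbs free energy a barrier adds three changes: zero-point energy, thermal enthalpy, and entropy times minus the temperature. For this step the calculation gives 60.9 kcal/mol in electronic energy and 56.5 kcal/mol in free energy: its correction is -4.4 kcal/mol. -2.0 kcal/mol is the entropy term by itself: translation and nearly all rotation of the single molecule carry through to the saddle point unchanged. 101 steps counted for the class: a median correction of -2.6 kcal/mol, four in five between -4.7 kcal/mol and -1.3 kcal/mol; this step's correction lies inside that range. For a further step of the class: its electronic barrier less 2.6 kcal/mol, margin 2.1 kcal/mol: enough in at least four of five counted steps. The rule's answer for this step is 58.3 kcal/mol, the calculated barrier 56.5 kcal/mol; they part by 1.8 kcal/mol: inside the margin.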